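`[C@H]1([C@H:4](C1(C)C)[C:1](=[O:6])[N:3]1[CH2:5]Cc2n[nH]cc2[CH2:2]1)c1ccc(F)cc1`

We begin at C1-N3, the moving bond, which joins the carbonyl carbon to the ring nitrogen in this molecule: `[C@H]1([C@H:4](C1(C)C)[C:1](=[O:6])[N:3]1[CH2:5]Cc2n[nH]cc2[CH2:2]1)c1ccc(F)cc1`. What happens here is a rotation around the carbon-nitrogen bond in a tertiary amide. On the board we see N3 in a six-membered ring fused to a pyrazole, and N3 carries two methylene groups: C2, attached to the pyrazole ring, and C5, part of an ethylene link. Behind energies and coordinates stands OrbMol v2, a neural network potential. On the other side of the carbonyl, C1 is bonded to C4 of a cyclopropane that also holds a gem-dimethyl carbon and a fluorophenyl group.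

A blind forecast came first; it saw the drawing, the type of step and a note on the start, and no number. The forecaster reasoned that C2 and C5 differed only slightly, so the two rotamers ought to lie about level and the barrier hinged on the lost donation from nitrogen into the carbonyl. In the gas phase, the forecaster judged, nothing polar stood around to steady the charge-separated ground state, which pulled the barrier under the usual figure for such an amide. The cyclopropane at C4 seemed to donate into the carbonyl through its bent bonds, easing the demand on nitrogen, and its crowded carbons added ground-state strain against the neighbouring methylene, and both trimmed the barrier a little. The ring, the forecaster thought, tied the nitrogen substituents back, leaving little clash at the top and letting nitrogen pyramidalise freely. The aromatic ring near C2 looked faintly electron-withdrawing, which took a little more off. At the top, the forecaster pictured the bond giving up its partial double character and reaching almost a single-bond length over a pyramidal nitrogen.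

Now we read the calculation. OrbMol v2 mimics ωB97M-V/def2-TZVPD. At the start C2 stands on the side of O6, and at the end C5 does. At the saddle point C2 and C5 straddle the carbonyl plane and lean toward O6. The torsion angle O6-C1-N3-C5 is about 165° at the start, 60° at the saddle and about 5° at the end. The dihedral angle O6-C1-N3-C2 reads -63° in the transition state, against about -5° at the start and about 160° at the end. C1-N3 passes from 1.36 Å through 1.44 Å at the saddle to 1.37 Å. The forecast of 1.45 Å for the axis at the saddle point proved 0.01 Å too long. The total of the bond angles around N3 goes from 359° at the start to about 330° at the saddle and to 354° at the end. C1-C4 reads 1.48 Å at the transition state, against 1.50 Å at the start and 1.50 Å at the end. At the saddle point C1-O6 comes to 1.21 Å; it is 1.22 Å at the start and 1.22 Å at the end. Barriers count from the starting form, as gas-phase electronic energy. The path crosses a saddle point 15.1 kcal/mol above the start. The barrier rests on a single initial conformer. The end lies at -0.9 kcal/mol against the start, which counts as level. Just one of the two paths over the top was followed. The guess for the barrier, 15.0 kcal/mol, turned out 0.1 kcal/mol too low.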